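The forecaster saw only the drawn structures, the bonds that change, the level and the medium. No number of the calculation reached it.

The reactant `O=[C:3]1[CH2:2][C:7](C2CCC2)=[CH:4][CH2:5][O:8]1` is a six-membered lactone. C3 is the carbonyl carbon, O8 the ring oxygen, and C2 and C5 are the two ring methylene carbons. The ring double bond joins C4 to C7, and C7 bears the cyclobutyl group. The bonds C2-C3 and C5-O8 break. O8-C3 rises to a double bond, C2-C7 and C4-C5 each rise to a double bond, and C7-C4 drops to a single bond. The products are carbon dioxide, `O=C=O`, and the diene `C=CC(=C)C1CCC1`.

What height should the barrier have? The forecaster pictured a neutral lactone losing carbon dioxide by heat alone. It reasoned that the stable carbon dioxide and the conjugated diene should drive the step, and that the climb should resemble that of retro cycloadditions of unactivated six-membered rings.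

Which bond should be stretched further? The forecaster argued that C2-C3 should be the longer of the two, because its cleavage would create an allylic fragment and the carbonyl carbon would already have partial carbon dioxide character. The forecaster thought the cyclobutyl group on C7 would lend that fragment some help and push C2-C3 on a little, but that premise is probably mistaken, as C7 is the middle carbon of the allylic fragment, where an alkyl group gives hardly any stabilisation. The forecaster expected C5-O8 to trail, since the oxygen should keep a stronger hold on its carbon until the carboxylate-like unit had nearly formed.

Where on the path should the saddle point lie? The forecaster judged that both bonds would be past the midpoint of their change, that the ring double bond would have largely migrated and that the fragments would be nearly planar. It concluded that the transition state should be late.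

Now the computed saddle point, one bond at a time. The calculation starts from C2-C3 measuring 1.52 Å at the reactant end of the path and reaches C2-C3 measuring 1.73 Å at the transition state. The forecast of 2.25 Å for C2-C3 was 0.52 Å too long.

On the same path the carbon-oxygen bond runs from C5-O8 measuring 1.43 Å at the reactant end of the path to C5-O8 measuring 2.24 Å at the transition state. The forecast of 2.05 Å for C5-O8 was 0.19 Å too short.

How far have the two breaking bonds come at that point? Bond orders are Wiberg bond orders in the IAO basis and charges are IAO charges, at B3LYP-D3(BJ)/def2-SVP. The saddle point has C2-C3 with a bond order of 0.65 at the transition state and C5-O8 with a bond order of 0.26. C2-C3 has made 32% of its change in bond order, and C5-O8 has made 72% of its change in bond order. On average the two breaking bonds stand at 52% of their change in bond order. The blind forecast that the transition state would be late does not hold: the transition state is central.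

How do the two breaking bonds stand against each other? At the transition state, C5-O8 is further along than C2-C3, because the bond order of C5-O8 at the transition state, 0.26, is smaller than that of C2-C3, 0.65. The path runs in one stage.

What of the other bonds of the ring? Around it the optimised structure carries C2-C7 with a bond order of 1.24 at the transition state, C4-C5 with a bond order of 1.54 and O8-C3 with a bond order of 1.51. Between the two carbons of the drawn double bond one finds C7-C4 with a bond order of 1.36.

The charges at the carbon-oxygen bond come next. The reactant end has O8 with a charge of -0.33 e at the reactant end of the path and C5 with a charge of -0.05 e. The saddle point has O8 with a charge of -0.44 e at the transition state and C5 with a charge of -0.10 e.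

That leaves the energy of the step. Unless something else is named, an energy here is an electronic energy at PBE0-D3(BJ)/def2-TZVP on geometries from B3LYP-D3(BJ)/def2-SVP in the gas phase, and a barrier is counted from the reactant at its lowest located minimum. For the step as a whole the calculation arrives at a 6.1 kcal/mol reaction energy in electronic energy between the separate, relaxed molecules of the two sides at PBE0-D3(BJ)/def2-TZVP//B3LYP-D3(BJ)/def2-SVP in the gas phase.

A continuum medium enters next. Going from the gas phase to a conductor-like polarizable continuum model of acetonitrile at B3LYP-D3(BJ)/def2-SVP, in electronic energy, lowers the barrier, counted from the reactant at its lowest located minimum, by 3.1 kcal/mol. Going from the gas phase to a conductor-like polarizable continuum model of toluene at B3LYP-D3(BJ)/def2-SVP, in electronic energy, lowers the barrier, counted from the reactant at its lowest located minimum, by 1.5 kcal/mol.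

As for the height of the barrier, keeping the structures of the saddle point and of the minima on both sides as B3LYP-D3(BJ)/def2-SVP gave them, the barrier in electronic energy above the reactant at its lowest located minimum in the gas phase is 37.3 kcal/mol at B3LYP-D3(BJ)/def2-SVP, 34.6 kcal/mol at B3LYP-D3(BJ)/def2-TZVP, 44.7 kcal/mol at M06-2X/def2-TZVP, 40.7 kcal/mol at ωB97X-D/6-311+G(d,p) and 40.6 kcal/mol at PBE0-D3(BJ)/def2-TZVP. The blind forecast of 43.0 kcal/mol for the barrier in electronic energy above the reactant at its lowest located minimum at PBE0-D3(BJ)/def2-TZVP//B3LYP-D3(BJ)/def2-SVP in the gas phase was 2.4 kcal/mol too high.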